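The bond to be made in `C=[C:4](O)[C:9](C)(C)[C-:8]=[NH2+:5]>>C=[C:4](O)[C:8]([NH2:5])=[C:9](C)C` is C8-C4, which forms. The bond to be broken is C4-C9, which breaks. A carbon-carbon bond forms, a carbon-carbon bond breaks, a carbon-carbon single bond becomes a double bond and a carbon-nitrogen double bond becomes a single bond: this pattern the step shares with the other members of its class, steps that start from one molecule, all from a public data set, all recomputed at one level. In the steps of one class the same bonds change and the same ones share an atom; the members have at most 9 non-hydrogen atoms. The reactant is an open chain of eight non-hydrogen atoms with two formal charges of opposite sign on neighbouring atoms: C8 carries the negative charge, and N5, which bears two hydrogens, carries the positive one. C8 has two neighbours, C9 through a single bond and N5 through a double bond, and it bears no hydrogen. C9 is a quaternary carbon: besides C8 it holds two methyl groups and C4. C4 carries a hydroxyl group and a double bond to a terminal methylene group, and its remaining bond goes to C9. C4 with these two substituents is the unit that changes its carbon partner, from C9 to the neighbouring C8. The three carbons C4, C8 and C9 are the atoms of the ring at the saddle point, and N5 lies outside that ring. C8-N5 drops to a single bond, and C8-C9 rises to a double bond. The product is a neutral diene with no formal charges: C8 now bears C4, an amino group built on N5, and the double bond to C9, and the new bond C8-C4 links the two carbon-carbon double bonds. The two barriers told here count from the minimum at the reactant end of the path; in this class one molecule passes through the saddle point; all at B3LYP-D3(BJ)/def2-SVP, geometries and harmonic frequencies too, as an ideal gas at 298.15 K and 1 atm. A free energy of activation holds more than the electronic barrier: the changes in zero-point energy and thermal enthalpy, and the entropy change times minus the temperature. In free energy the barrier of this step reads 32.0 kcal/mol, in electronic energy 34.5 kcal/mol: they differ by the correction, -2.5 kcal/mol. A lone molecule gives up neither its translation nor much of its rotation on the way up, so the entropy term stays small: -0.1 kcal/mol. 114 of this class's steps give a median correction of -1.3 kcal/mol; their middle four fifths span -2.2 kcal/mol to -0.5 kcal/mol; the step told here lies under that range. On a further step of the class take 1.3 kcal/mol off the electronic barrier and keep a margin of 0.9 kcal/mol: that held in at least four of five counted steps. Applied here the rule yields 33.2 kcal/mol, the calculation 32.0 kcal/mol; that leaves 1.2 kcal/mol, which is outside the margin.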